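Let us begin with what the forecaster has in front of it, and what it lacks. It has the two drawn molecules, the list of bonds that change, and the question; of the calculation it has seen nothing at all. To fix names, partner A is `[CH2:6]=[N+:5]=[N-:2]`, which bears N2, N5 and C6, and partner B is `[CH:9]#[C:1]B(OC)OC`, which bears C1 and C9. As drawn, C6 is the methylene end of the three-atom chain, N5 is the nitrogen in the middle and N2 is the terminal nitrogen. In the other molecule C1 carries the boron with its two methoxy groups, and C9 is the end of the triple bond that carries only a hydrogen. The product is `COB(OC)[C:1]1=[CH:9][N:2]=[N:5][CH2:6]1`, a ring of five atoms as drawn. To get there C6-C1 forms and N2-C9 forms, C1-C9 drops to a double bond, and C6-N5 drops to a single bond.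

Now the reasoning from the structures alone. The forecaster reasoned that the empty orbital on boron would pull down the empty orbitals of the triple bond. It thought of the carbon end of the three-atom chain as the nucleophilic end, so that donation would run from that chain into the alkyne. The forecaster expected the main bonding to develop at the boron-bearing carbon, and it expected the nitrogen-carbon contact to be the longer of the two at the saddle point. The two methoxy groups on boron should, in the forecaster's view, temper the electron demand. An alkyne made electron-poor in this way was expected to bring the barrier down, and it was expected to move the saddle point toward the reactant side. The forecaster also assumed that the complex of the two molecules would lie a little below the separated ones, and it counted its barrier from there.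

We turn to the geometry of the saddle point, where the reacting atoms form a ring of five atoms. We take the carbon-carbon contact to start with, and the optimised structure has C6-C1 measuring 2.25 Å at the transition state. The forecast of 2.22 Å for C6-C1 came out 0.03 Å too short, which counts as a hit. On the other side of the ring we find N2-C9 measuring 2.25 Å. As to that nitrogen-carbon distance, the forecast of 2.50 Å for N2-C9 came out 0.25 Å too long.

Next question at the board: how much bonding is there across these two gaps? A word on terms before we write anything down: by bond order is meant the Wiberg bond order in the IAO basis, by charge the IAO charge, at B3LYP-D3(BJ)/def2-SVP. With that settled, the bond order of C6-C1 at the transition state, 0.30, and that of N2-C9, 0.29, are about the same. The two partners also exchange some charge, and partner A has given up 0.11 e of charge at the transition state. For the extent of the change, on average the two forming bonds stand at 28% of their change in bond order at the transition state. On the position of the saddle point along the path, the blind forecast that the transition state would be early holds: the saddle point is early.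

That leaves the height of the climb. The convention for the energies goes on the board once: unless something else is named, an energy here is an electronic energy at ωB97X-D/def2-TZVP on geometries from B3LYP-D3(BJ)/def2-SVP in the gas phase, and a barrier is counted from the complex of the two partners. With the functional used for the geometry and its own basis, the climb comes out as a barrier of 17.2 kcal/mol in electronic energy above the complex of the two partners at B3LYP-D3(BJ)/def2-SVP in the gas phase. On the same geometries we then obtain a barrier of 20.4 kcal/mol in electronic energy above the complex of the two partners at ωB97X-D/def2-TZVP//B3LYP-D3(BJ)/def2-SVP in the gas phase. The blind forecast of 13.5 kcal/mol for the barrier in electronic energy above the complex of the two partners at ωB97X-D/def2-TZVP//B3LYP-D3(BJ)/def2-SVP in the gas phase came out 6.9 kcal/mol too low.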